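Which bonds change in the step `CC(C)[CH2:6][C@@H:3](C)[N+:5](C)(C)[O-:7]>>CC(C)/[CH:6]=[CH:3]\C.C[N:5](C)[OH:7]`, and how high is its barrier? The step drawn here, read from left to right, is a Cope elimination.

H6-O7 forms, H6-C6 breaks, C3-N5 breaks, and C6-C3 rises to a double bond. That makes one bond formed, two broken and one raised in order. The reactant is a single neutral molecule, an amine oxide, with a formal positive charge on N5 and a formal negative charge on O7. N5 has four substituents: O7, two methyl groups and C3. C3 is a stereocentre and carries N5, a methyl group, one hydrogen and C6. C6 is a methylene carbon: it carries C3, H6, a second hydrogen and an isopropyl group. The oxygen that takes up H6 and the carbon that gives it up belong to the same molecule, linked through N5 and C3. The atoms H6, C6, C3, N5 and O7 thus form one connected chain, and all four changes lie within it. The drawn step has one molecule on the left and two on the right, and no other reagent appears. The two methyl groups on N5, the methyl group on C3 and the isopropyl group keep all their bonds.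

The right side holds two neutral molecules. New in the alkene is the double bond between C6 and C3: each of these carbons now bears one hydrogen, C6 the isopropyl group and C3 the methyl group, and the two groups are drawn cis. The other product is a hydroxylamine, in which the uncharged N5 bears two methyl groups and O7 now carries the former H6.

Gas phase, electronic energies, barriers from the reactant at its lowest located minimum; the geometries come from B3LYP-D3(BJ)/def2-SVP. This step's barrier is 28.9 kcal/mol at M06-2X/def2-TZVP and 28.0 kcal/mol at ωB97M-V/def2-TZVP: it moves by -0.9 kcal/mol. Over 58 steps of the class, computed alike, that change has a median of -0.7 kcal/mol; its middle eight tenths run from -1.0 kcal/mol to 0.0 kcal/mol: this step lies inside that span. For a next step of this class computed alike: add the class's median to the barrier at M06-2X/def2-TZVP and allow for 0.7 kcal/mol: in eight of ten or more of these steps the sum lay that near the barrier at ωB97M-V/def2-TZVP. On this step itself 28.9 kcal/mol with the median added gives 28.2 kcal/mol, 0.2 kcal/mol from the 28.0 kcal/mol at ωB97M-V/def2-TZVP: within that allowance; taken as it is, the barrier at M06-2X/def2-TZVP misses that at ωB97M-V/def2-TZVP by 0.9 kcal/mol; this step is itself among the 58 steps counted.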